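`CC(=O)Oc1cccc(-[n:6]2[n:3][c:1](C)[o:8][c:9]2=O)c1>>CC(=O)Oc1cccc([N-:6][N+:3]#[C:1]C)c1.O=[C:9]=[O:8]`

`C[c:1]1[n:3][n:6](-c2cccc(C3OCCO3)c2)[c:9](=O)[o:8]1>>C[C:1]#[N+:3][N-:6]c1cccc(C2OCCO2)c1.O=[C:9]=[O:8]`

The two reactions drawn here belong to one class: read from left to right, each is a loss of carbon dioxide from a 1,3,4-oxadiazol-2(3H)-one to a nitrile imine.

The acetoxy member and the 1,3-dioxolan-2-yl member share one core: a five-membered ring of two nitrogens, one oxygen and two carbons. Around this ring the labelled atoms run N6, N3, C1, O8, C9 and back to N6. C1 carries a methyl group, C9 a carbonyl oxygen outside the ring, and N6 a benzene ring. N3 and C1 are the double-bonded pair of the ring as drawn. In both members C1-O8 breaks and N6-C9 breaks, and no new bond forms between atoms that were apart. The ring opens into two products. C9, O8 and the carbonyl oxygen leave as carbon dioxide, in which C9-O8 rises to a double bond. The other product is the nitrile imine, an open chain with the methyl group on C1, a triple bond C1-N3, a formal positive charge on N3 and a formal negative charge on N6, which keeps the benzene ring. The one change between the two reactions lies on this benzene ring. The acetoxy member has an acetoxy group there, bound through its oxygen; the 1,3-dioxolan-2-yl member has a 1,3-dioxolan-2-yl group, a saturated five-membered ring with two oxygens, bound through the carbon between them. In each member the group stands meta to the ring carbon bound to N6. It lies on no atom that gains or loses a bond and on no neighbour of one, and it passes unchanged into the nitrile imine.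

Gaps of 1.0 kcal/mol or less are left uncalled; one set of geometries, from B3LYP-D3(BJ)/def2-SVP, serves both kinds of energy, and the harmonic frequencies come from there too; the level B3LYP-D3(BJ)/def2-SVP and the gas phase apply to every barrier here; for either member a barrier is the height above the reactant at its lowest located minimum; 298.15 K and 1 atm, ideal gas, are the conditions of the free energies.

In electronic energy the barrier is 53.3 kcal/mol for the acetoxy member and 53.8 kcal/mol for the 1,3-dioxolan-2-yl member, a gap of 0.5 kcal/mol: too close to call.

The barriers in free energy are 47.7 kcal/mol for the acetoxy member and 49.7 kcal/mol for the 1,3-dioxolan-2-yl member: the two lie 2.0 kcal/mol apart, and the acetoxy member has the lower barrier.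

The acetoxy member's barrier moves by -5.6 kcal/mol from electronic energy to free energy, the 1,3-dioxolan-2-yl member's by -4.1 kcal/mol: the gap (the 1,3-dioxolan-2-yl member's barrier less the acetoxy member's) goes from +0.5 kcal/mol to +2.0 kcal/mol and so moves by 1.5 kcal/mol.

For the 86 pairs counted in this class, which 41 reactions make up, the median size of a barrier's move is 5.6 kcal/mol, that of a gap's move 0.5 kcal/mol; 1.2 kcal/mol or less is the move of eight gaps in ten; taken over the 29 pairs whose gap is called in electronic energy: the same order in free energy in 28, the other order in none, too close to call in 1; this pair is among those counted.

When a further pair of the class is taken up, the gap in free energy is estimated as the gap in electronic energy, plus or minus 1.2 kcal/mol in eight cases of ten; a barrier by itself moves by 5.6 kcal/mol in the median, at least twice as far as a gap (0.5 kcal/mol); none of these numbers says how accurate the harmonic treatment is.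

Here the gap moves by 1.5 kcal/mol, which is beyond the allowance of 1.2 kcal/mol; and an order that cannot be called in electronic energy is called in free energy: the lower barrier is the acetoxy member's.

How often such an estimate holds was counted on some computed cases of the class; for further cases it may hold less often.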